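Student: How much does the barrier of this step depend on the kind of calculation, and what margin do I allow on a next step like it?

Tutor: Start from the drawing, `C/[CH:7]=[CH:9]/N.C/[N:8]=[CH:1]/N>>C[N:8]1[CH:1](N)[CH:7](C)[CH:9]1N`: in one molecule an amino group sits on C9 and a methyl group on C7, and in its partner an amino group sits on C1 and a methyl group on N8. What changes in this step is this: a carbon-carbon bond forms, a carbon-nitrogen bond forms, a carbon-carbon double bond becomes a single bond and a carbon-nitrogen double bond becomes a single bond; the class of this step holds steps that start from two molecules, taken from a public data set and computed anew, that share one pattern of such changes with it. The sorting looks at the changing bonds and at which of them share an atom, at nothing beyond in the molecules; the members hold up to 10 non-hydrogen atoms. The molecule holding C7 and C9 is an enamine, with one hydrogen on each of those two carbons beside its group. The molecule holding N8 and C1 is a formamidine, and C1 carries one hydrogen as well as its amino group. The two molecules join through their double bonds, C7 pairing with C1 and C9 pairing with N8. C1-C7 is a new bond between two carbons, and N8-C9 is a new bond between nitrogen and carbon. C7-C9 drops to a single bond, and C1-N8 drops to a single bond. At the saddle point the reacting atoms form a ring of four atoms. The product is an azetidine, a saturated ring of four atoms, one of them nitrogen. In it N8 bears its methyl group, C1 and C9 each bear an amino group and a hydrogen, and C7 bears a methyl group and a hydrogen.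

On geometries from B3LYP-D3(BJ)/def2-SVP throughout: electronic energies in the gas phase, with barriers from the separated molecules. This step's barrier reads 56.9 kcal/mol at B3LYP/def2-SVP and 48.8 kcal/mol at B3LYP-D3(BJ)/def2-SVP, a move by -8.1 kcal/mol. The class's own record, 85 steps computed alike: a median move of -7.2 kcal/mol, eight of ten from -8.4 kcal/mol to -5.9 kcal/mol: this step lies inside that span. The barrier at B3LYP-D3(BJ)/def2-SVP of a next step computed alike is estimated by its barrier at B3LYP/def2-SVP with the class's median added, give or take 1.3 kcal/mol: eight of ten or more of the counted steps lay inside. Taken as it is, this step's barrier at B3LYP/def2-SVP misses the one at B3LYP-D3(BJ)/def2-SVP by 8.1 kcal/mol; the class's median added gives a sum of 49.7 kcal/mol, 0.9 kcal/mol away: within the allowance. This step belongs to the 85 steps counted.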